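The bonds to be made and broken, named by their atom labels, are read from the reaction as drawn: `FC(F)(F)[C:8]([CH:9]=[CH2:5])=[O:2].C1C[CH:7]=[CH:1]O1>>FC(F)(F)[C:8]1=[CH:9][CH2:5][C@@H:1]2OCC[C@@H:7]2[O:2]1`. The step drawn here, read from left to right, is a hetero-Diels-Alder reaction of a heterodiene with an alkene. No bond breaks outright; C5-C1 forms and O2-C7 forms. The heterodiene `[CH2:5]=[CH:9][C:8](=[O:2])C(F)(F)F` offers a connected chain of four atoms, O2, C8, C9 and C5. O2 is the carbonyl oxygen, doubly bonded to C8; C8 carries the trifluoromethyl group and is joined by a single bond to C9; C9 bears one hydrogen and is doubly bonded to C5, the terminal methylene carbon. The alkene `[CH:7]1=[CH:1]OCC1` is a five-membered ring that holds one oxygen atom, two methylene groups and the double bond between C1 and C7. C1 is attached directly to the ring oxygen, C7 is attached to one of the ring methylene groups, and each of these two alkene carbons bears one hydrogen. The ends of the chain, C5 and O2, take up C1 and C7 as their new partners, respectively. Among the bonds already present, C8-O2 drops to a single bond, C5-C9 drops to a single bond, C1-C7 drops to a single bond, and C9-C8 rises to a double bond. At the saddle point the reacting atoms form a ring of six atoms, and this transition state is the endo one. The product `FC(F)(F)[C:8]1=[CH:9][CH2:5][C@@H:1]2OCC[C@@H:7]2[O:2]1` holds a new six-membered ring of C8, C9, C5, C1, C7 and O2, fused to the five-membered ring through C1 and C7. C8 now bears O2, the trifluoromethyl group and the double bond to C9; C1 bears C5 and the ring oxygen; C7 bears O2 and the ring methylene group. Geometries from B3LYP-D3(BJ)/def2-SVP; on them electronic energies in the gas phase, barriers from the separated molecules. This step's barrier is 12.5 kcal/mol at B3LYP-D3(BJ)/def2-SVP and 21.1 kcal/mol at ωB97M-V/def2-TZVP: it moves by +8.6 kcal/mol. The 153 steps of its class computed alike show +7.1 kcal/mol in the median for that change, eight of ten between +6.2 kcal/mol and +8.0 kcal/mol: this step lies over the upper end of that span. For a next step of this class computed alike: add the class's median to the barrier at B3LYP-D3(BJ)/def2-SVP and allow for 0.9 kcal/mol: so near the sum came to the barrier at ωB97M-V/def2-TZVP in eight of ten or more of these steps. Tried on this step: 19.6 kcal/mol expected, 21.1 kcal/mol found at ωB97M-V/def2-TZVP: off by 1.5 kcal/mol, outside the allowance.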